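The forecaster had the two drawn molecules, the list of bonds that change, and the method to be used. It had no geometry, no energy and no orbital picture from any calculation.

What anyone can read off the drawings is this. The reaction is `FC(F)(F)/[CH:2]=[CH:5]/[CH:7]=[CH2:4].N#C/[CH:8]=[CH:3]/C#N>>N#C[C@@H:8]1[CH2:4][CH:7]=[CH:5][C@@H:2](C(F)(F)F)[C@H:3]1C#N`, and partner A is `[CH2:4]=[CH:7]/[CH:5]=[CH:2]/C(F)(F)F`, which bears C2, C4, C5 and C7, and partner B is `N#C/[CH:8]=[CH:3]/C#N`, which bears C3 and C8. Partner A is a four-carbon chain of alternating double and single bonds running C2, C5, C7, C4, with the trifluoromethyl group on C2 and a plain methylene group at C4. Partner B is a trans alkene with one cyano group on each of its two carbons. C4-C8 forms and C2-C3 forms, so a ring closes. The product is a six-membered carbocycle in which C7-C5 rises to a double bond, while C2-C5, C4-C7 and C3-C8 drop to single bonds.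

On the barrier, the forecaster reasoned that two cyano groups should make the alkene a willing partner for almost any such chain. It thought that the trifluoromethyl group would pull electron density out of the chain and weaken the pairing. The forecaster concluded that the barrier should come out somewhat above that of an unsubstituted chain with the same alkene.

On the two new bonds, the forecaster argued that each alkene carbon carries the same group, so any bias should come from the chain. It expected the unsubstituted end C4 to be the better electron source, since the trifluoromethyl group was thought to drain C2. It also pictured the trifluoromethyl group and the cyano group on C3 getting in each other's way. From both arguments it guessed that C4-C8 would be the shorter contact at the saddle point and C2-C3 the longer one.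

On the position of the saddle point, the forecaster reasoned that trading two pi bonds for two sigma bonds should release a good deal of energy. It expected the transition state to come before the midpoint, with the new bonds still long.

Now to the optimised saddle point, where the reacting atoms form a ring of six atoms and the structure shows a single imaginary frequency of 479i cm-1. The geometry has C4-C8 at 2.25 Å at the transition state. For this contact, the forecast of 2.18 Å for C4-C8 was 0.07 Å too short, which counts as a hit. The other new contact involves the carbon that carries the trifluoromethyl group, and the structure has C2-C3 at 2.24 Å. The forecast of 2.38 Å for C2-C3 was 0.14 Å too long, which counts as a hit. Side by side, C4-C8 at the transition state, 2.25 Å, and C2-C3, 2.24 Å, are about the same.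

How far have the bonds come? A word on definitions: bond orders are Wiberg bond orders in the IAO basis and charges are IAO charges. In these terms C4-C8 has covered 36% of the way to its product bond order at the transition state, and C2-C3 has covered 35% of the way to its product bond order. As to where the saddle point lies, the blind forecast that the transition state would be early holds: this is an early transition state.

The electron flow between the two molecules can be read from the fragments: partner A has given up 0.14 e of charge at the transition state, and partner B has taken up 0.14 e of charge at the transition state.

That leaves the energies. For these, energies are given in electronic energy at B3LYP-D3(BJ)/def2-SVP in the gas phase, unless something else is named, and a barrier is counted from the separated molecules. On the orbital side, the gap from the HOMO of partner B to the LUMO of partner A, 6.8 eV, is larger than the gap from the HOMO of partner A to the LUMO of partner B, 3.9 eV. Over the whole reaction the calculation finds a reaction energy in electronic energy between the separate, relaxed molecules of the two sides at B3LYP-D3(BJ)/def2-SVP in the gas phase that comes to -43.5 kcal/mol. The climb can be split into the cost of bending each molecule and the energy of their contact: the 20.5 kcal/mol of electronic energy to distort partner A, the 10.9 kcal/mol of electronic energy to distort partner B and the electronic interaction energy of -19.4 kcal/mol between them add up to the barrier of 12.0 kcal/mol in electronic energy above the separated molecules at B3LYP-D3(BJ)/def2-SVP in the gas phase. Regarding the height of the climb, the blind forecast of 19.0 kcal/mol for the barrier in electronic energy above the separated molecules at B3LYP-D3(BJ)/def2-SVP in the gas phase was 7.0 kcal/mol too high.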